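`FC(F)(F)[C:7]([CH:9]=[CH2:8])=[O:2].CCO[CH:5]=[CH2:6]`

A trifluoromethyl group sits on the carbonyl carbon C7 of the ketone `FC(F)(F)[C:7]([CH:9]=[CH2:8])=[O:2]`, whose other substituent is a vinyl group with C9 bonded to C7 and C8 as its methylene end, and an ethoxy group sits on C5 of the vinyl ether `CCO[CH:5]=[CH2:6]`, whose other alkene carbon, C6, is also a methylene end; the product drawn from these two molecules is `CCO[C@H:5]1[O:2][C:7](C(F)(F)F)=[CH:9][CH2:8][CH2:6]1`. The step drawn here, read from left to right, is a hetero-Diels-Alder reaction of a heterodiene with an alkene. The heterodiene is the ketone, with its four-atom chain O2, C7, C9, C8, and the alkene is the vinyl ether, with its carbons C5 and C6. Two bonds form: C8-C6 joins the two methylene ends, and O2-C5 joins the carbonyl oxygen to the carbon that bears the ethoxy group. No pair of bonded atoms comes apart. C7-O2, C8-C9 and C6-C5 each drop to a single bond, and C9-C7 rises to a double bond. The product is a dihydropyran, a six-membered ring with O2 as its one ring oxygen. In it, C5 carries two oxygens, O2 and the ethoxy oxygen, along with one hydrogen, and is drawn with a defined configuration. C7 is now an alkene carbon bound to O2 and the trifluoromethyl group, and C6 and C8 are ring methylene groups. The comparison is of electronic energies in the gas phase; the two levels differ in how the energy is computed, not in the structures: the geometries are those of B3LYP-D3(BJ)/def2-SVP; a reaction energy is the difference between the separate, relaxed molecules of the two sides. This step's reaction energy reads -40.2 kcal/mol at B3LYP-D3(BJ)/def2-SVP and -32.2 kcal/mol at B3LYP-D3(BJ)/def2-TZVP: the reaction energy shifts by +8.0 kcal/mol. Among the 174 steps counted for this class, shifts run from +6.6 kcal/mol to +7.9 kcal/mol in eight cases of ten, with a median of +7.1 kcal/mol; this step is among those counted and lies over that span. For a further step in this class, add 7.1 kcal/mol to its reaction energy at B3LYP-D3(BJ)/def2-SVP to estimate the one at B3LYP-D3(BJ)/def2-TZVP; 0.8 kcal/mol is the margin, as far as that span reaches from the median; what the margin covers is the shift's spread among the counted steps, not the error of either level. Applied to this step, the rule turns -40.2 kcal/mol into -33.1 kcal/mol (plus 7.1 kcal/mol), where B3LYP-D3(BJ)/def2-TZVP gives -32.2 kcal/mol; the two values lie 0.9 kcal/mol apart, outside the margin.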